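Which bonds have to be made and broken in `F[C:2][F:9].CC[C:1]#[C:3]C1OCCO1>>CC[C:1]1=[C:3](C2OCCO2)[C@@:2]1(F)[F:9]`, and what stands on each side of this step?

The step drawn here, read from left to right, is an addition of a singlet carbene to an alkyne (a cyclopropene forms).

Two bonds have to be made, C2-C1 and C2-C3, and both end at C2, the carbene carbon. No bond has to be broken as drawn. The link between C1 and C3 is drawn as a triple bond on the left side and as a double bond on the right side.

The left side holds two molecules. The first, `F[C:2][F:9]`, is difluorocarbene: two fluorine atoms stand on C2, and F9 is one of them. C2 is bonded to two atoms on the left side and to four on the right side. The second molecule, `CC[C:1]#[C:3]C1OCCO1`, is an alkyne whose two triply bonded carbons are C1 and C3. An ethyl group stands on C1. On C3 stands a dioxolane, a five-membered ring of three carbons and two oxygens, attached through the carbon that lies between its two oxygens.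

The right side holds one molecule, `CC[C:1]1=[C:3](C2OCCO2)[C:2]1(F)[F:9]`. Its three-membered ring consists of C1, C2 and C3, with the two fluorine atoms on C2, the ring's one carbon outside the double bond.

Both reaction energies are differences between the separate, relaxed molecules of the two sides, product side less reactant side; geometries, harmonic frequencies and energies are all computed at B3LYP-D3(BJ)/def2-SVP in the gas phase; throughout this class two molecules become one; free energies are for ideal gases at 298.15 K, each species at 1 atm. The electronic reaction energy of this step, -59.4 kcal/mol, becomes -41.4 kcal/mol in free energy: the correction amounts to +18.0 kcal/mol. The entropy term alone comes to +15.2 kcal/mol: the product is one molecule where two moved and turned freely, and that motion is now vibration; beside the entropy term stands +2.8 kcal/mol of zero-point energy and thermal enthalpy. Across all classes, over 22,021 computed steps in which two molecules become one (none larger than 28 non-hydrogen atoms), +18.1 kcal/mol is the median correction, and from +16.1 kcal/mol to +19.7 kcal/mol lie four in five; where no class is known, add 18.1 kcal/mol to the electronic reaction energy and keep a margin of 2.0 kcal/mol. That margin comes from the classes counted, most of them cycloadditions, and does not hold for every class: many steps that join two molecules add only about 15 kcal/mol. In this one class 239 steps are counted: median correction +16.0 kcal/mol, four fifths of them between +15.2 kcal/mol and +16.9 kcal/mol; the step told here stands over that range. The finer rule puts the reaction energy in free energy of a further step of the class at its electronic reaction energy plus 16.0 kcal/mol, margin 0.9 kcal/mol (how far that range reaches from its median); both margins are on the correction between the two kinds of energy, neither on the level's own error. For this step the coarser estimate is -41.3 kcal/mol, the computed value -41.4 kcal/mol: 0.1 kcal/mol away, inside the coarser rule's margin of 2.0 kcal/mol. The class's rule on this step: -59.4 kcal/mol plus 16.0 kcal/mol gives -43.4 kcal/mol, 2.0 kcal/mol from the computed -41.4 kcal/mol, outside the class's margin of 0.9 kcal/mol; here the coarser rule comes nearer. This step's electronic reaction energy is better taken from ωB97M-V/def2-TZVP, which on the same geometries gives -52.6 kcal/mol.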